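Student: When somebody quotes the barrier for this cycloaddition, which number do they mean?

Tutor: Let us begin with the two molecules as drawn. The enone `[CH2:9]=[CH:6][C:2](=[O:8])C(F)(F)F` carries a trifluoromethyl group on the carbonyl carbon C2, and C2 is bonded to the oxygen O8 and to the vinyl carbon C6, which ends in the methylene carbon C9. Its partner `[CH:7]1=[CH:4]C1` is a three-membered ring whose double bond joins C4 and C7, with one methylene carbon bridging them. With labels the whole step is `FC(F)(F)[C:2]([CH:6]=[CH2:9])=[O:8].C1[CH:4]=[CH:7]1>>FC(F)(F)[C:2]1=[CH:6][CH2:9][C@@H:4]2C[C@@H:7]2[O:8]1`.

Reading from left to right, two new bonds close: C9-C4 forms and O8-C7 forms. Within the enone, C9-C6 drops to a single bond, C2-O8 drops to a single bond, and C6-C2 rises to a double bond. In the small ring, C4-C7 drops to a single bond, while the three-membered ring itself stays intact in the product `FC(F)(F)C1=CC[C@@H]2C[C@@H]2O1`. At the transition state the reacting atoms form a ring of six atoms, and the approach treated is the exo one.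

So there is one saddle point. How high does it lie, and how does the answer depend on the way the energy is evaluated? Any such number needs a convention, and ours is this: barriers are counted from the separated molecules; unless something else is named they are given in electronic energy, in the gas phase, at ωB97M-V/def2-TZVP//B3LYP-D3(BJ)/def2-SVP. Under that convention the calculation gives a 12.4 kcal/mol barrier in electronic energy above the separated molecules at ωB97M-V/def2-TZVP//B3LYP-D3(BJ)/def2-SVP in the gas phase.

What do other levels say for the very same geometries? Side by side, with the saddle point and the minima on both sides kept as optimised at B3LYP-D3(BJ)/def2-SVP, the barrier in electronic energy above the separated molecules in the gas phase comes to 6.1 kcal/mol at B3LYP-D3(BJ)/def2-SVP, 12.0 kcal/mol at B3LYP/6-31G(d), 11.1 kcal/mol at M06-2X/6-311+G(d,p), 13.2 kcal/mol at ωB97X-D/def2-TZVP and 12.4 kcal/mol at ωB97M-V/def2-TZVP.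

Each of these can be held against the level that produced the geometry. To start, set against B3LYP-D3(BJ)/def2-SVP, B3LYP/6-31G(d)//B3LYP-D3(BJ)/def2-SVP raises the barrier, counted from the separated molecules, by 5.9 kcal/mol, both in electronic energy in the gas phase. Next, set against B3LYP-D3(BJ)/def2-SVP, M06-2X/6-311+G(d,p)//B3LYP-D3(BJ)/def2-SVP raises the barrier, counted from the separated molecules, by 4.9 kcal/mol, both in electronic energy in the gas phase. Then, set against B3LYP-D3(BJ)/def2-SVP, ωB97X-D/def2-TZVP//B3LYP-D3(BJ)/def2-SVP raises the barrier, counted from the separated molecules, by 7.1 kcal/mol, both in electronic energy in the gas phase.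

What remains is the medium, treated by continuum models of two solvents. For toluene, going from the gas phase to a conductor-like polarizable continuum model of toluene at B3LYP-D3(BJ)/def2-SVP, in electronic energy, moves the barrier, counted from the separated molecules, by 0.3 kcal/mol, which counts as about the same. With the other model of toluene, going from the gas phase to the SMD (solvation model based on density) continuum model of toluene at B3LYP-D3(BJ)/def2-SVP, in electronic energy, moves the barrier, counted from the separated molecules, by 0.9 kcal/mol, which counts as about the same. Turning to acetonitrile, going from the gas phase to a conductor-like polarizable continuum model of acetonitrile at B3LYP-D3(BJ)/def2-SVP, in electronic energy, moves the barrier, counted from the separated molecules, by 0.4 kcal/mol, which counts as about the same. Finally, going from the gas phase to the SMD (solvation model based on density) continuum model of acetonitrile at B3LYP-D3(BJ)/def2-SVP, in electronic energy, moves the barrier, counted from the separated molecules, by 0.6 kcal/mol, which counts as about the same.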